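Question: for the ring-forming addition of `[CH2:2]=[C:9](Br)C=O` to `[CH2:8]=[CH:7][C:6](=[CH2:3])OC(C)=O`, how high is the barrier at each level applied to it, and how does each level differ from the one that gave the geometries?

Answer. Two bonds have to be made: C8-C2 forms and C3-C9 forms. No bond is broken outright. Within the diene `CC(=O)O[C:6]([CH:7]=[CH2:8])=[CH2:3]`, C8-C7 drops to a single bond, C6-C3 drops to a single bond, and C7-C6 rises to a double bond. In the partner `O=C[C:9](Br)=[CH2:2]`, C2-C9 drops to a single bond. C9 carries the bromine and the aldehyde group, C6 carries the acetoxy group, and the product is `CC(=O)O[C:6]1=[CH:7][CH2:8][CH2:2][C@:9](Br)(C=O)[CH2:3]1`, a six-membered carbocycle as drawn. At the saddle point the reacting atoms form a ring of six atoms; its shape is endo, with the diene s-cis. All stationary points, the saddle point and the minima on both sides, were optimised at B3LYP-D3(BJ)/def2-SVP, and the remaining levels are single points on those structures.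

How high is the climb at the geometry's own level, and what do the remaining levels say? A convention is needed before any energy: barriers are counted from the separated molecules; unless something else is named they are given in electronic energy, in the gas phase, at B3LYP-D3(BJ)/def2-SVP. The optimisation level itself yields a barrier in electronic energy above the separated molecules at B3LYP-D3(BJ)/def2-SVP in the gas phase that comes to 6.4 kcal/mol. Removing the dispersion correction leaves a barrier in electronic energy above the separated molecules at B3LYP/def2-SVP//B3LYP-D3(BJ)/def2-SVP in the gas phase that comes to 17.6 kcal/mol. Next in line, with the other basis set, stands a barrier in electronic energy above the separated molecules at B3LYP-D3(BJ)/def2-TZVP//B3LYP-D3(BJ)/def2-SVP in the gas phase that comes to 11.0 kcal/mol. A single point with another functional has a barrier in electronic energy above the separated molecules at M06-2X/def2-TZVP//B3LYP-D3(BJ)/def2-SVP in the gas phase that comes to 13.4 kcal/mol. The remaining level in the series shows a barrier in electronic energy above the separated molecules at PBE0-D3(BJ)/def2-TZVP//B3LYP-D3(BJ)/def2-SVP in the gas phase that comes to 8.3 kcal/mol.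

What does the dispersion term do, and which way does each of the other levels shift the barrier against the geometry's own? As for the dispersion term, at B3LYP-D3(BJ)/def2-SVP, in electronic energy, the D3(BJ) dispersion term lowers the barrier, counted from the separated molecules, by 11.2 kcal/mol. Then the levels in the same order: in electronic energy in the gas phase, the change from B3LYP-D3(BJ)/def2-SVP to B3LYP-D3(BJ)/def2-TZVP//B3LYP-D3(BJ)/def2-SVP raises the barrier, counted from the separated molecules, by 4.6 kcal/mol. In electronic energy in the gas phase, the change from B3LYP-D3(BJ)/def2-SVP to M06-2X/def2-TZVP//B3LYP-D3(BJ)/def2-SVP raises the barrier, counted from the separated molecules, by 7.0 kcal/mol. In electronic energy in the gas phase, the change from B3LYP-D3(BJ)/def2-SVP to PBE0-D3(BJ)/def2-TZVP//B3LYP-D3(BJ)/def2-SVP raises the barrier, counted from the separated molecules, by 1.9 kcal/mol.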